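The azide `N#CC[N:1]=[N+:4]=[N-:9]` carries a cyanomethyl group on its terminal nitrogen N1, with a methylene joining that atom to the cyano group; N4 in the middle bears the formal positive charge and N9 at the other end the formal negative charge. The alkene `CO/[CH:6]=[CH:8]/C` has its double bond between C6, which bears a methoxy group and one hydrogen, and C8, which bears a methyl group and one hydrogen, and these two groups stand on opposite sides of the double bond as drawn. The product side shows one neutral molecule, `CO[C@H:6]1[N:1](CC#N)[N:4]=[N:9][C@@H:8]1C`. The step drawn here, read from left to right, is a 1,3-dipolar cycloaddition of an azide to an alkene. Two bonds form, N1-C6 and N9-C8, and they close a five-membered ring of three nitrogens and two carbons. N1-N4 drops to a single bond, and C6-C8 drops to a single bond. N1 in the ring has three single bonds, to N4, to C6 and to the methylene of the cyanomethyl group. The methoxy-bearing C6 is the ring carbon bonded to N1, and the methyl-bearing C8 is the one bonded to N9. Each of these two carbons carries four different substituents and is a stereocentre as drawn. The two levels differ in how the energy is computed, not in the structures: the geometries are those of B3LYP-D3(BJ)/def2-SVP; by reaction energy is meant the difference between the separate, relaxed molecules of the two sides; electronic energies in the gas phase are used throughout. At B3LYP-D3(BJ)/def2-SVP this step's reaction energy is -31.7 kcal/mol; at ωB97M-V/def2-TZVP it is -35.7 kcal/mol: the reaction energy shifts by -4.0 kcal/mol. For this class (636 counted steps), the median shift is -2.8 kcal/mol and eight of ten fall between -3.9 kcal/mol and -1.6 kcal/mol; among those counted, this step lies under that span. Given a further step of the class, take 2.8 kcal/mol off the value at B3LYP-D3(BJ)/def2-SVP, and the result estimates that step's reaction energy at ωB97M-V/def2-TZVP, allowing 1.2 kcal/mol, that span's farthest reach from its median; that margin is on the change of level alone. On this step: -31.7 kcal/mol less 2.8 kcal/mol gives -34.5 kcal/mol, where ωB97M-V/def2-TZVP gives -35.7 kcal/mol, 1.2 kcal/mol away, inside the margin; since the margin is the span's longer side, a step beyond the end nearer the median can still lie inside it.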